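Look at the step on the board before we do anything else: `[CH2:5]=[NH+:1][CH2-:4].N#CC[C:3]1=[CH:8]CCCC1>>N#CC[C@@:3]12CCCC[C@@H:8]1[CH2:4][NH:1][CH2:5]2`.

The forecaster thought of the three atoms C5, N1 and C4 as an unsubstituted ylide with very reactive end carbons. Now read the drawing with me. C5 is double-bonded to N1, N1 carries the positive charge, and C4 carries the negative one. In the other molecule, C3 and C8 share the double bond of a six-membered ring. C3 bears a methylene group that carries the cyano group, and C8 bears one hydrogen. On the right, C5-C3 and C4-C8 are new bonds, and a five-membered ring holding N1 is fused to the six-membered ring.

What would you make of the double bond, if you had only these structures? The forecaster judged the cyano group too remote to activate it. What about the substitution? The forecaster reasoned that C3 would be the harder carbon to reach, since it must become a quaternary centre. That burden should raise the barrier, while the reactivity of the ylide should keep it in check. So the forecaster expected C4-C8 to be the shorter of the two forming distances at the saddle point, with C5-C3 noticeably longer. And where on the path would that saddle point lie? The forecaster reasoned that turning a pi bond and a charge-separated ylide into two strong sigma bonds would release a great deal of energy, and that this would place the transition state early.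

The step drawn here, read from left to right, is a 1,3-dipolar cycloaddition of an azomethine ylide to an alkene. The ring that holds the reacting double bond sits under the dipole's middle atom, and the group on that ring's reacting carbon points away from that atom.

Now let us turn to the calculation. Partner A is `[CH2:5]=[NH+:1][CH2-:4]`, which bears N1, C4 and C5, and partner B is `N#CC[C:3]1=[CH:8]CCCC1`, which bears C3 and C8. You begin at the saddle point itself, which has a single imaginary frequency of 276i cm-1. In that mode, C5-C3 makes up 49% of the stretching of the two forming bonds in the imaginary mode, and C4-C8 makes up 51% of the stretching of the two forming bonds in the imaginary mode.

How long are the forming bonds at this point? The optimised structure has a C5-C3 distance of 2.54 Å at the transition state, and the forecast of 2.45 Å for C5-C3 came out 0.09 Å too short, which counts as a hit. Next comes a C4-C8 distance of 2.48 Å, and the forecast of 2.20 Å for C4-C8 came out 0.28 Å too short. For comparison, the finished ring has a C5-C3 distance of 1.56 Å at the product end of the path and a C4-C8 distance of 1.55 Å.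

How high is the climb, then? You need the ground rules for the energies here. The setting, unless another is named: electronic energy, ωB97M-V/def2-TZVP//B3LYP-D3(BJ)/def2-SVP, the gas phase, with a barrier measured from the separated molecules. What does it cost to bend the two molecules into their saddle-point shapes? The electronic distortion energy of partner B at B3LYP-D3(BJ)/def2-SVP in the gas phase, 12.1 kcal/mol, is larger than that of partner A, 5.3 kcal/mol. The 5.3 kcal/mol of electronic energy to distort partner A, the 12.1 kcal/mol of electronic energy to distort partner B and the electronic interaction energy of -14.4 kcal/mol between them add up to the barrier of 3.0 kcal/mol in electronic energy above the separated molecules at B3LYP-D3(BJ)/def2-SVP in the gas phase. In the setting named above, the same saddle point stands at a 5.7 kcal/mol barrier at ωB97M-V/def2-TZVP//B3LYP-D3(BJ)/def2-SVP in the gas phase, in electronic energy, above the separated molecules. The blind forecast of 11.0 kcal/mol for the barrier in electronic energy above the separated molecules at ωB97M-V/def2-TZVP//B3LYP-D3(BJ)/def2-SVP in the gas phase came out 5.3 kcal/mol too high.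

And the whole step, from one side of the arrow to the other? For that, the computed figure is a -71.5 kcal/mol reaction energy at ωB97M-V/def2-TZVP//B3LYP-D3(BJ)/def2-SVP in the gas phase, in electronic energy, between the separate, relaxed molecules of the two sides.

Which way does electron density move on the way up? Here you need one more definition. By bond order is meant the Wiberg bond order in the IAO basis, by charge the IAO charge, at B3LYP-D3(BJ)/def2-SVP. Start with the frontier orbitals. The gap from the HOMO of partner A to the LUMO of partner B at B3LYP-D3(BJ)/def2-SVP, 4.4 eV, is smaller than the gap from the HOMO of partner B to the LUMO of partner A at B3LYP-D3(BJ)/def2-SVP, 7.0 eV. At the saddle point, partner A has given up 0.13 e of charge at the transition state, and partner B has taken up 0.13 e of charge at the transition state.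

That leaves one question: how far have the bonds come? The two new bonds show a C5-C3 bond order of 0.22 at the transition state and a C4-C8 bond order of 0.24. The older bonds among the reacting atoms show a C5-N1 bond order of 1.34, a C3-C8 bond order of 1.62 and an N1-C4 bond order of 1.36. Along the path the bonds change in one stage. On average the two forming bonds stand at 22% of their change in bond order at the transition state. The blind forecast that the transition state would be early holds: the transition state is early.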